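The forecaster saw the structures and the bonds that change; it saw no number of the calculation. The reaction as drawn is `[N-:1]=[N+:7]=[O:5].C[Si](C)(C)[C:9]#[CH:8]>>C[Si](C)(C)[c:9]1[n:1][n:7][o:5][cH:8]1`. The step drawn here, read from left to right, is a 1,3-dipolar cycloaddition of nitrous oxide to an alkyne. Partner A is `[N-:1]=[N+:7]=[O:5]`, which bears N1, O5 and N7, and partner B is `[CH:8]#[C:9][Si](C)(C)C`, which bears C8 and C9. In partner A the chain runs from N1 through N7 to O5, with a formal negative charge on N1 and a formal positive charge on N7. In partner B a triple bond joins C8 and C9, the trimethylsilyl group stands on C9, and C8 carries hydrogen. Two bonds form, O5-C8 and N1-C9. The product ring holds five atoms, in the sequence C9, N1, N7, O5, C8.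

The forecaster judged partner A a reluctant reagent. It expected the bending of the linear molecule to cost energy before the new bonds could gain anything. The forecaster thought the frontier orbitals of partner A poorly matched to a simple alkyne, and it thought partner B an unactivated component. The forecaster reasoned that the loss of translational and rotational freedom on association should add an entropic penalty to the electronic barrier, so the free-energy barrier should be high. The forecaster reasoned, probably mistakenly, that the terminal nitrogen N1 should be the more nucleophilic end, which in nitrous oxide is usually taken to be the oxygen. The silyl group was thought to stabilise developing charge on the adjacent carbon C9. It expected N1-C9 to be the shorter forming bond at the transition state and O5-C8 the longer one. The forecaster pictured a central transition state from the high barrier, the exothermic ring closure and forming bonds still beyond their final lengths.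

Energies are given in free energy (low modes after Grimme, 1 M) at ωB97M-V/def2-TZVP//B3LYP-D3(BJ)/def2-SVP in the gas phase and a barrier is counted from the separated molecules, unless something else is named. Between the frontier orbitals of the two molecules, the gap from the HOMO of partner B to the LUMO of partner A at B3LYP-D3(BJ)/def2-SVP, 7.0 eV, is smaller than the gap from the HOMO of partner A to the LUMO of partner B at B3LYP-D3(BJ)/def2-SVP, 9.8 eV. The energy spent on deforming each molecule is the next question. The electronic distortion energy of partner A at B3LYP-D3(BJ)/def2-SVP in the gas phase, 31.4 kcal/mol, is larger than that of partner B, 6.7 kcal/mol. The interaction between the deformed molecules completes the account: the 31.4 kcal/mol of electronic energy to distort partner A, the 6.7 kcal/mol of electronic energy to distort partner B and the electronic interaction energy of -17.0 kcal/mol between them add up to the barrier of 21.1 kcal/mol in electronic energy above the separated molecules at B3LYP-D3(BJ)/def2-SVP in the gas phase. The step as a whole faces a barrier that comes to 35.8 kcal/mol above the separated molecules, in free energy (low modes after Grimme, 1 M) at ωB97M-V/def2-TZVP//B3LYP-D3(BJ)/def2-SVP in the gas phase. The blind forecast of 36.0 kcal/mol for the barrier in free energy (low modes after Grimme, 1 M) above the separated molecules at ωB97M-V/def2-TZVP//B3LYP-D3(BJ)/def2-SVP in the gas phase turned out 0.2 kcal/mol too high, which counts as a hit. Across the entire step, the two sides are separated by a -27.2 kcal/mol reaction energy between the separate, relaxed molecules of the two sides, in free energy (low modes after Grimme, 1 M) at ωB97M-V/def2-TZVP//B3LYP-D3(BJ)/def2-SVP in the gas phase.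

Now the geometry of the saddle point, where the reacting atoms form a ring of five atoms. The motion across it appears as a single imaginary frequency of 477i cm-1. Along the path the bonds change in one stage. At the oxygen terminus the optimised structure has an O5-C8 distance of 2.07 Å at the transition state. The forecast of 2.30 Å for O5-C8 turned out 0.23 Å too long. At the nitrogen terminus the same structure has an N1-C9 distance of 2.06 Å. The forecast of 2.05 Å for N1-C9 turned out 0.01 Å too short, which counts as a hit. The path ends at an O5-C8 distance of 1.33 Å at the product end of the path and an N1-C9 distance of 1.39 Å. Within the imaginary mode itself, the motion divides between the two termini: of the stretching of the two forming bonds in the imaginary mode, O5-C8 makes up 48%.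

The electronic structure of the saddle point comes next. The bond orders are of Wiberg's kind, in the IAO basis and the charges are IAO charges, at B3LYP-D3(BJ)/def2-SVP. The new contacts stand at a bond order of 0.32 for O5-C8 at the transition state and a bond order of 0.39 for N1-C9. Inside the two molecules the calculation finds a bond order of 1.41 for O5-N7, a bond order of 2.12 for N7-N1 and a bond order of 2.49 for C8-C9. O5-C8 has covered 26% of the way to its product bond order, and N1-C9 has covered 32% of the way to its product bond order. The two forming bonds have made 29% of their change in bond order on average. The blind forecast that the transition state would be central does not hold: this is an early transition state.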